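Up on the board we have an acetyl ketone on a fused heteroaromatic core beside an iridium hydride: `Cc1nn2c([C:7](C)=[O:2])c(-c3ccc(F)cc3)nc2s1.[IrH+:1]<-1<-2<-3<-4<-5([N:5](S(=O)(=O)C)CC[NH2:4]5)<-[c]5([c]4([c]3([c-]1(C)[c]52C)C)C)C>>Cc1nn2c([C@@H:7](C)[OH:2])c(-c3ccc(F)cc3)nc2s1.[Ir+:1]<-1<-2<-3<-45([N:5](S(=O)(=O)C)CC[NH:4]5)<-[c]5(C)[c]4([c-]1([c]3([c]25C)C)C)C`. We begin at the methyl group on the ring with sulfur, cross into the fused imidazole ring, pass the carbon with its fluorophenyl group, and reach the ring carbon that carries the acetyl group, whose C7 holds O2 and a methyl group. From there we jump to the metal. At the start Ir1 bears pentamethylcyclopentadienyl and a mesylated ethylenediamine. Ir1 carries H1, N4 carries H4, and N5 carries the mesyl group. The step is the reduction of a carbonyl group by an iridium hydride and the amine bound beside it. As drawn, C7-H1 and O2-H4 form while Ir1-H1 and N4-H4 break. OrbMol v2 (a neural network potential) yielded both geometries and energies. The charges drawn on the metal and on its ring cancel, and the complex is neutral. The two drawn molecules form a single complex at the start and at the end.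

The forecaster saw the drawing, the kind of step, the method and a note on the starting form, but no number. The forecaster pictured the iridium hydride and its neighbouring amine proton delivering both hydrogens from the outer sphere, with the ketone staying off the metal, and took the start to be a hydrogen-bonded pair, with N4-H4 held to O2, a stabilised minimum from which the barrier had to be counted. It judged C7 fairly electrophilic, since it took the fused heteroaromatic core to withdraw electrons (probably a mistake, as the core is electron-rich at this position and donates into the carbonyl group), while the aryl-bearing ring next door added some crowding and conjugation had to be partly lost. It reasoned that the electron-rich ring on the metal made the hydride readier to leave, and that the mesyl group weakened N5 as a donor yet helped to stabilise the amido-type fragment left behind. It saw hydride movement leading and proton movement lagging in one asynchronous step, with H1 kept near the metal at the saddle, because iridium holds hydride strongly, and with C7-H1 still long. It set the gain from forming the alcohol against the cost of leaving an unsaturated metal centre, noted that the product alcohol could hydrogen-bond to nitrogen, and settled on a slightly uphill step.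

Now we walk through the calculated geometry, starting at the metal. Ir1-H1 is 1.58 Å in the first minimum and 1.91 Å at the saddle. The guess for Ir1-H1 at the saddle, 1.73 Å, ended up 0.18 Å too short. C7-H1 is 1.24 Å in the transition state and 1.10 Å in the second minimum. The guess of 1.55 Å for C7-H1 at the transition state lay 0.31 Å too long. N4-H4 is 1.02 Å in the first minimum and 1.12 Å at the saddle point, and O2-H4 is 0.98 Å in the second minimum. At the saddle point the hydride lies nearer to carbon than to the metal but still bridges both, and the proton is on the move. No length is given for O2-H4 at the saddle point, where the method is less certain. The angle N4-H4-O2 is 166° in the transition state. We move on to the links that stay in place, the carbonyl group first. O2-C7 is 1.22 Å in the first minimum, 1.32 Å in the transition structure and 1.41 Å in the second minimum. Then we follow the diamine on the metal. Ir1-N4 measures 2.10 Å in the transition state, against 2.14 Å in the first minimum and 1.98 Å in the second minimum. In the first minimum Ir1-N5 is 2.15 Å, at the saddle point 2.08 Å, in the second minimum 2.01 Å.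

OrbMol v2 was fitted to ωB97M-V/def2-TZVPD, and a small network taught at this level on like steps corrected its electronic energies. We write the energies in a column beside the drawing. The scale is gas-phase electronic energy, from the starting minimum. Along the step we find a climb of 17.2 kcal/mol to the saddle point. The start is one located arrangement of the partners, in one conformer, which need not be the lowest. The forecast of 9.0 kcal/mol for the barrier was 8.2 kcal/mol too low. Counted from the start, the final form is 2.0 kcal/mol higher. For the end minus the start the forecast was 1.5 kcal/mol, 0.5 kcal/mol too low. We also write down 15.2 kcal/mol for the reverse step. Zero-point energy is left out of the electronic energies, while a hydrogen moves in this step. The earlier and later steps of the cycle were not computed.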